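`O=C[C:9]([CH:6]=[CH2:4])=[CH2:8].c1cc(C[CH:1]=[O:2])ccn1`

When the group on C9 of a diene is swapped among formyl, fluoro, methyl and chloro, does anything else change along with the barrier, and if so, what?

Before any number, the structures have to be read. Here is the formyl member as drawn: `O=C[C:9]([CH:6]=[CH2:4])=[CH2:8].c1cc(C[CH:1]=[O:2])ccn1>>O=C[C:9]1=[CH:6][CH2:4][O:2][C@@H:1](Cc2ccncc2)[CH2:8]1`. Two molecules go in and one comes out. The diene is `[CH2:4]=[CH:6][C:9](=[CH2:8])C=O`, and its partner is the aldehyde `[O:2]=[CH:1]Cc1ccncc1`, whose C1 carries a methylene link to a pyridine ring. Along the diene chain, C8 is bonded to C9, C9 to C6, and C6 to C4. Two bonds form. C8-C1 forms between a diene end and the aldehyde carbon, and C4-O2 forms between the other diene end and the aldehyde oxygen. C1-O2 drops to a single bond. C8-C9 drops to a single bond. C6-C4 drops to a single bond as well, and C9-C6 rises to a double bond. In all four members the reacting atoms form a ring of six atoms at the transition state. The drawn product holds a ring of six atoms with one oxygen in it, and the one double bond of that ring joins C9 and C6.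

What, then, is left to vary? Only the group on C9. The aldehyde is the same molecule throughout, and the pair of new bonds is the same pair. Beside the formyl member stand the fluoro member with `[CH2:4]=[CH:6][C:9](=[CH2:8])F`, the methyl member with `[CH2:4]=[CH:6][C:9](=[CH2:8])C` and the chloro member with `[CH2:4]=[CH:6][C:9](=[CH2:8])Cl`. C9 takes part in neither new bond, yet it is bonded directly to C8, so the group stands two bonds from C8 and three bonds from C4. By the atom attached to C9, the members fall into two pairs: the formyl and methyl members attach through carbon, the fluoro and chloro members through a halogen. The formyl group alone brings a carbon-oxygen double bond of its own, joined by a single bond to C9. Does a pair as drawn stay a pair once energies are known? That question stays open until the barriers stand in the text.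

The first thing that has to be known is how high each barrier is, and on what scale. What follows is electronic energy at ωB97M-V/def2-TZVP on geometries from B3LYP-D3(BJ)/def2-SVP in the gas phase, with each barrier counted from the separated molecules, wherever nothing else is named. Side by side, the barrier in electronic energy above the separated molecules at ωB97M-V/def2-TZVP//B3LYP-D3(BJ)/def2-SVP in the gas phase for the formyl member, 21.7 kcal/mol, and that for the fluoro member, 22.0 kcal/mol, are about the same. For the remaining two, the barrier in electronic energy above the separated molecules at ωB97M-V/def2-TZVP//B3LYP-D3(BJ)/def2-SVP in the gas phase for the methyl member, 24.0 kcal/mol, is higher than that for the chloro member, 22.8 kcal/mol. The spread over all four needs a figure too, and the calculation finds a range of 2.3 kcal/mol between the lowest and the highest value of the barrier in electronic energy above the separated molecules at ωB97M-V/def2-TZVP//B3LYP-D3(BJ)/def2-SVP in the gas phase in the series.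

A spread by itself names no partner quantity. The careful course is to ask about one candidate at a time, and one candidate is the energy of the whole reaction. What does each ring closure come to? Here the calculation has a reaction energy for the formyl member of -31.8 kcal/mol in electronic energy between the separate, relaxed molecules of the two sides at ωB97M-V/def2-TZVP//B3LYP-D3(BJ)/def2-SVP in the gas phase. Beside it stands a reaction energy for the fluoro member of -29.0 kcal/mol in electronic energy between the separate, relaxed molecules of the two sides at ωB97M-V/def2-TZVP//B3LYP-D3(BJ)/def2-SVP in the gas phase. Then comes a reaction energy for the methyl member of -29.8 kcal/mol in electronic energy between the separate, relaxed molecules of the two sides at ωB97M-V/def2-TZVP//B3LYP-D3(BJ)/def2-SVP in the gas phase. The list closes with a reaction energy for the chloro member of -30.2 kcal/mol in electronic energy between the separate, relaxed molecules of the two sides at ωB97M-V/def2-TZVP//B3LYP-D3(BJ)/def2-SVP in the gas phase.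

Those are numbers for the two ends of the path. The saddle point itself has to be examined next, and two terms need fixing for that. By bond order is meant the Wiberg bond order in the IAO basis, by charge the IAO charge, at B3LYP-D3(BJ)/def2-SVP. Where on the path does each transition state stand? The transition state is central in all four members.

C8 is the atom next to C9 that takes up the bond to C1, and its charge is the next thing to ask for. In rising order of the charge on C8 at the transition state: the fluoro member, -0.34 e; the chloro member, -0.31 e, and the methyl member, -0.30 e, about the same; the formyl member, -0.27 e. Does the charge on C8 at the transition state go along with the barrier in these four members? Among the four members, in two of the three pairs that differ in both, the lower barrier in electronic energy above the separated molecules at ωB97M-V/def2-TZVP//B3LYP-D3(BJ)/def2-SVP in the gas phase goes with the less negative charge on C8 at the transition state, in the other one with the more negative: the two do not go one way together; in one further pair the barrier differs though that charge does not. Now the length of C8-C1.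

The optimised structures have C8-C1 measuring 2.01 Å at the transition state of the formyl member and C8-C1 measuring 2.05 Å at the transition state of the fluoro member. The other two bring C8-C1 measuring 2.03 Å at the transition state of the methyl member and C8-C1 measuring 2.07 Å at the transition state of the chloro member.

A length speaks for one bond. For both new bonds, the question is how much of the change in bond order each has made at the transition state. C8-C1 has made 48% of its change in bond order at the transition state of the formyl member, and C4-O2 has made 34% of its change in bond order. C8-C1 has made 48% of its change in bond order at the transition state of the fluoro member, and C4-O2 has made 36% of its change in bond order. C8-C1 has made 48% of its change in bond order at the transition state of the methyl member, and C4-O2 has made 33% of its change in bond order. C8-C1 has made 46% of its change in bond order at the transition state of the chloro member, and C4-O2 has made 36% of its change in bond order.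

One question remains, and it concerns the atoms away from C8. The aldehyde is identical as drawn in all four members, and the group on C9 stands on the diene. What charges do its reacting atoms, C1 and O2, carry at the saddle point? The calculation has a charge of 0.17 e on C1 at the transition state of the formyl member and a charge of -0.44 e on O2. Next to these stand a charge of 0.18 e on C1 at the transition state of the fluoro member and a charge of -0.45 e on O2. Then come a charge of 0.18 e on C1 at the transition state of the methyl member and a charge of -0.46 e on O2. The set closes with a charge of 0.18 e on C1 at the transition state of the chloro member and a charge of -0.44 e on O2.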